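`COC(OC)[C@H:1]([SiH3:2])[C:9](C)=[O:8]`

As drawn, C1 carries a hydrogen, a silyl group, a dimethoxymethyl group and the carbon C9. C9 is a ketone carbon: it bears a methyl group and is double-bonded to O8. The step is `COC(OC)[C@H:1]([SiH3:2])[C:9](C)=[O:8]>>COC(OC)/[CH:1]=[C:9](\C)[O:8][SiH3:2]`. As drawn, from left to right, this step is a 1,3-shift of a silyl group from carbon to oxygen. The Si2-O8 bond forms and the Si2-C1 bond breaks. C1-C9 rises to a double bond, and C9-O8 drops to a single bond.

From the structures one would expect the silicon-oxygen bond to be much stronger than the silicon-carbon bond. That gain should outweigh the cost of trading a carbon-oxygen double bond for a carbon-carbon double bond. The forecaster expected the methyl on C9 and the dimethoxymethyl group on C1 to add some stabilization to the new double bond. It also expected the oxygen on C9 to donate into the alkene. The forecaster concluded that the step should run clearly downhill.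

For the climb, the forecaster pictured one concerted shift with silicon bound to C1 and O8 at once. The forecaster thought silicon would tolerate that arrangement because its bonds are long and polarizable. The forecaster argued that the Si2-C1 bond would have to loosen before the Si2-O8 bond was well formed. It expected angular demands at silicon and at C1 to push the barrier up.

Here the level is ωB97M-V/def2-TZVP//B3LYP-D3(BJ)/def2-SVP in the gas phase, energies are told in electronic energy and a barrier is measured from the reactant at its lowest located minimum, save where something else is named. The calculation gives the step a 27.3 kcal/mol barrier at ωB97M-V/def2-TZVP//B3LYP-D3(BJ)/def2-SVP in the gas phase, in electronic energy, above the reactant at its lowest located minimum. On the height of this climb, the blind forecast of 33.0 kcal/mol for the barrier in electronic energy above the reactant at its lowest located minimum at ωB97M-V/def2-TZVP//B3LYP-D3(BJ)/def2-SVP in the gas phase was 5.7 kcal/mol too high.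

The kinds of energy can now be taken in turn. Zero-point energy is the vibrational energy that a molecule keeps even at absolute zero. Counting it gives a 26.8 kcal/mol barrier at ωB97M-V/def2-TZVP//B3LYP-D3(BJ)/def2-SVP in the gas phase, in electronic energy with zero-point energy, above the reactant at its lowest located minimum. Enthalpy comes next, with a 26.4 kcal/mol barrier at ωB97M-V/def2-TZVP//B3LYP-D3(BJ)/def2-SVP in the gas phase, in enthalpy, above the reactant at its lowest located minimum. The step then shows a 27.6 kcal/mol barrier at ωB97M-V/def2-TZVP//B3LYP-D3(BJ)/def2-SVP in the gas phase, in free energy (harmonic, 1 atm), above the reactant at its lowest located minimum. The other standard state brings a 27.6 kcal/mol barrier at ωB97M-V/def2-TZVP//B3LYP-D3(BJ)/def2-SVP in the gas phase, in free energy (harmonic, 1 M), above the reactant at its lowest located minimum. The treatment of low modes yields a 27.3 kcal/mol barrier at ωB97M-V/def2-TZVP//B3LYP-D3(BJ)/def2-SVP in the gas phase, in free energy (low modes after Grimme, 1 atm), above the reactant at its lowest located minimum. Its companion value is a 27.3 kcal/mol barrier at ωB97M-V/def2-TZVP//B3LYP-D3(BJ)/def2-SVP in the gas phase, in free energy (low modes after Grimme, 1 M), above the reactant at its lowest located minimum.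

The step ends at the silyl-on-oxygen product. The path has a reaction energy of -7.1 kcal/mol at ωB97M-V/def2-TZVP//B3LYP-D3(BJ)/def2-SVP in the gas phase, in electronic energy, between the minima at the two ends of the path. The path also has a reaction energy of -5.2 kcal/mol at B3LYP-D3(BJ)/def2-SVP in the gas phase, in electronic energy, between the minima at the two ends of the path. The two species have a reaction energy of -7.6 kcal/mol at ωB97M-V/def2-TZVP//B3LYP-D3(BJ)/def2-SVP in the gas phase, in electronic energy, between the reactant and the product, each at its lowest located minimum. The blind forecast of -17.0 kcal/mol for the reaction energy in electronic energy between the reactant and the product, each at its lowest located minimum at ωB97M-V/def2-TZVP//B3LYP-D3(BJ)/def2-SVP in the gas phase was 9.4 kcal/mol too low.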